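Bonds to make and break in `COC[C:3](=[O:9])[Si:1](C)(C)C>>COC[C:3][O:9][Si:1](C)(C)C`: Si1-O9 has to form and Si1-C3 has to break. The step drawn here, read from left to right, is a 1,2-shift of silicon from carbon to oxygen in an acylsilane.

The reactant has one carbonyl group. C3 is its carbon, and it carries three partners: O9 through a double bond, Si1 through a single bond, and a methylene carbon through a single bond. That methylene carbon bears a methoxy group, which makes the side chain on C3 a methoxymethyl group: one methylene carbon, then an ether oxygen, then a methyl group. Si1 is the silicon of a trimethylsilyl group, with three methyl groups and C3 as its four partners. O9 is bonded to C3 alone and bears no hydrogen. Neither side of the drawing has a formal charge or a ring.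

One bond forms and one breaks, and there is a third change between the same atoms: C3-O9 drops to a single bond. The three methyl groups remain on Si1 and the methoxymethyl group remains on C3. The bonds inside these groups are absent from the list of bonds that change, and so is every bond to the ether oxygen.

The product, `COC[C:3][O:9][Si:1](C)(C)C`, is a carbene as drawn. Si1 now bears O9 along with its three methyl groups, O9 links Si1 and C3 through two single bonds, and C3 has two bonds, to O9 and to the methylene carbon, with no hydrogen on it.

On geometries from B3LYP-D3(BJ)/def2-SVP throughout: electronic energies in the gas phase, with barriers from the reactant at its lowest located minimum. The barrier of this step: 32.4 kcal/mol at M06-2X/def2-TZVP; 32.1 kcal/mol at ωB97M-V/def2-TZVP; the move, -0.3 kcal/mol. Eight of ten of the 43 steps of its class computed alike show a move between -0.5 kcal/mol and 0.0 kcal/mol, with a median of -0.2 kcal/mol: this step lies inside that span. A small median move, -0.2 kcal/mol: what counts on a next step of this class computed alike is the allowance, 0.3 kcal/mol around the barrier at M06-2X/def2-TZVP with the median added: it held in eight of ten or more of these steps. For this step too the sum came within the allowance: 32.2 kcal/mol, 0.1 kcal/mol from its barrier at ωB97M-V/def2-TZVP; taken as it is, the barrier at M06-2X/def2-TZVP misses that at ωB97M-V/def2-TZVP by 0.3 kcal/mol; this step is one of the 43 steps counted.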